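Read the drawing from the reacting atoms outward: `C[Si](C)(C)Oc1ccc[c:6](-[c:9]2[n:1][o:5][c:2](=O)[o:8]2)c1>>C[Si](C)(C)Oc1ccc[c:6]([N:1]=[C:9]=[O:8])c1.O=[C:2]=[O:5]`. As drawn, from left to right, this step is a loss of carbon dioxide from a dioxazolone to an isocyanate (the Lossen type). On the left stands one molecule, a benzene ring with two groups on it. One is a trimethylsilyloxy group, with its oxygen on a ring carbon. The other is the dioxazolone ring, attached through C9 to the benzene carbon C6. One unlabelled ring carbon bearing hydrogen lies between C6 and the carbon that carries the silyl ether oxygen, a meta arrangement. The dioxazolone is a five-membered ring that runs C9, N1, O5, C2, O8 and back to C9. C9 carries the aryl group and no hydrogen. N1 has no substituent beyond its two ring neighbours. C2 carries a carbonyl oxygen outside the ring. O5 and O8 are the two ring oxygens, O5 next to N1 and O8 next to C9, with C2 between them. On the right stand two molecules. One is the aryl isocyanate, in which N1 sits on C6 and the chain runs N1, C9, O8, with double bonds along it. The other is carbon dioxide, made of C2, O5 and the carbonyl oxygen that C2 carried on the left. C6-N1 is the new bond: C6 passes from C9 to N1. C6-C9 breaks. N1-O5 breaks, and C2-O8 breaks. C9-O8 rises to a double bond, and O5-C2 rises to a double bond. By reaction energy is meant the difference between the separate, relaxed molecules of the two sides; the geometries come from B3LYP-D3(BJ)/def2-SVP and stay the same at both levels; electronic energies in the gas phase are used throughout. The reaction energy of this step is -40.2 kcal/mol at B3LYP-D3(BJ)/def2-SVP, -37.3 kcal/mol at ωB97M-V/def2-TZVP; the shift is +2.9 kcal/mol. Among the 256 steps counted for this class, the median shift is +3.1 kcal/mol and eight of ten fall between +2.8 kcal/mol and +3.5 kcal/mol; this step, one of those counted, lies inside that span. With a further step of this class in hand, the estimate of the reaction energy at ωB97M-V/def2-TZVP is the value at B3LYP-D3(BJ)/def2-SVP plus 3.1 kcal/mol, give or take 0.4 kcal/mol, as far as that span reaches from the median; what the margin covers is the shift's spread among the counted steps, not the error of either level. Applied to this step, the rule turns -40.2 kcal/mol into -37.1 kcal/mol (plus 3.1 kcal/mol), against -37.3 kcal/mol at ωB97M-V/def2-TZVP, a gap of 0.2 kcal/mol, inside the margin.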